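The bonds to be made and broken are named by the labels of `C1(=C(/c2onc(c2)C)C)/C[N:7]2CCC1CC2.C=C[CH2:1][Br:6]>>C=C[CH2:1][N@+:7]12CC[C@H](CC1)/C(=C(\C)c1cc(C)no1)C2.[Br-:6]`: N7-C1 forms and C1-Br6 breaks. The step is an SN2 attack on an alkyl halide by a tertiary amine. In the substrate N7 is a ring nitrogen bonded to three carbons; in the product it is bonded to four, among them C1 of the allyl group, and bears a formal positive charge. Br6 appears as bromide, with a formal negative charge. The five-membered ring and both carbon-carbon double bonds stand as drawn on each side.

One and the same saddle point can carry several barrier numbers, each of them correct. How high is the barrier of this step? Which kind of energy is being quoted, and from which zero is it counted?

Throughout, barriers start from the isolated molecules, as gas-phase electronic energy, unless said otherwise. The source of the geometries and energies is a neural network potential named OrbMol v2. For the step as drawn, the computation returns a 19.2 kcal/mol barrier in electronic energy above the isolated molecules. The barrier is that of a single initial conformer.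

What happens to this number in free energy? The treatment of low modes after Grimme gives each vibration an entropy between that of a harmonic oscillator and that of a free rotor, closer to the rotor the softer the vibration, while zero-point energy and enthalpy stay harmonic. On the scale of free energy (1 atm, 298 K, low modes after Grimme), the barrier from the separated molecules stands 14.1 kcal/mol higher than in electronic energy. That places the saddle point at a 33.3 kcal/mol barrier in free energy above the isolated molecules.

From where else can the count begin? A second zero is the minimum that the two partners form with each other. Counting from the partners' complex instead of the isolated molecules adds 6.1 kcal/mol to the electronic barrier. This second count gives a 25.3 kcal/mol barrier in electronic energy above the partners' complex. Its free-energy counterpart is a 26.6 kcal/mol barrier in free energy above the complex of the two partners. The potential mimics ωB97M-V/def2-TZVPD.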